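Bonds to make and break in `CO/[CH:6]=[CH:2]/[CH:8]=[CH:1]/C.N#C[C:4]#[CH:7]>>CO[C@@H:6]1[CH:2]=[CH:8][C@H:1](C)[C:4](C#N)=[CH:7]1`: C1-C4 forms, C6-C7 forms, and nothing breaks outright.

As drawn, from left to right, this step is a Diels-Alder reaction with an alkyne as the dienophile.

The diene `C/[CH:1]=[CH:8]/[CH:2]=[CH:6]/OC` has its four reacting carbons in a row, C6, C2, C8, C1, with double bonds between C6 and C2 and between C8 and C1, and a single bond between C2 and C8. Both double bonds are drawn trans. The two ends carry different groups: C6 bears a methoxy group and a hydrogen, C1 a methyl group and a hydrogen. C2 and C8 bear one hydrogen each. The dienophile `[CH:7]#[C:4]C#N` is a terminal alkyne: C4 bears a cyano group, C7 a hydrogen, and C4-C7 is the triple bond.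

Neither molecule is symmetric, and the drawing pairs their ends in one particular way: the methyl-bearing C1 joins the cyano-bearing C4, and the methoxy-bearing C6 joins the hydrogen-bearing C7.

Four bonds change order as drawn: C8-C2 rises to a double bond, C1-C8 drops to a single bond, C2-C6 drops to a single bond, and C4-C7 drops from a triple to a double bond.

What is new in the product is a six-membered carbon ring, closed by C1-C4 and C6-C7, with its double bonds at C8-C2 and C4-C7. C6 and C1 are now stereocentres, and the drawing specifies one configuration at each. The cyano group now sits on a ring double bond at C4.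

Geometries from B3LYP-D3(BJ)/def2-SVP; on them electronic energies in the gas phase, barriers from the separated molecules.

From B3LYP-D3(BJ)/def2-SVP to B3LYP-D3(BJ)/def2-TZVP this step's barrier goes from 11.8 kcal/mol to 14.6 kcal/mol: by +2.8 kcal/mol.

Among the 78 steps of its class computed alike the median move is +2.5 kcal/mol; between +1.6 kcal/mol and +3.1 kcal/mol lie eight of ten: this step lies inside that span.

Add the class's median to a barrier at B3LYP-D3(BJ)/def2-SVP: in eight of ten or more of these steps the sum lay within 0.9 kcal/mol of the barrier at B3LYP-D3(BJ)/def2-TZVP; on a next step of the class allow for as much.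

On this step itself 11.8 kcal/mol with the median added gives 14.3 kcal/mol, 0.3 kcal/mol from the 14.6 kcal/mol at B3LYP-D3(BJ)/def2-TZVP: within that allowance; with nothing added the two barriers lie 2.8 kcal/mol apart; this step is itself among the 78 steps counted.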